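The question is which bonds change in the step below, between which atoms, and what its barrier tells about a further step of the same class.

In the drawing, `Fc1c(F)c(F)c(C2([S@H+:2][SiH2-:4])CC2)c(F)c1F>>Fc1c(F)c(F)c(C2([S:2][SiH3:4])CC2)c(F)c1F`, the groups on the reacting atoms can be read directly: S2 bears H2, Si4 and a ring carbon, and Si4 bears S2 and two hydrogens that carry no label.

The step drawn here, read from left to right, is a shift of a hydrogen from sulfur to silicon in the Lewis adduct of a silylene with a single thiol molecule, the second half of the insertion into the S-H bond, computed in the gas phase.

The structure on the left is a single molecule with two formal charges, plus on S2 and minus on Si4, and these two cancel to leave it neutral overall. S2 has three bonds as drawn, and Si4 has three as well. The cyclopropane ring of the molecule has three carbons: two methylene groups and one quaternary carbon. That quaternary carbon bears the sulfur and a benzene ring, and the benzene ring carries five fluorine atoms, one on each of its carbons apart from the one joined to the cyclopropane ring.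

Three atoms react: H2, S2 and Si4. S2 and Si4 are bonded to each other, and H2 passes between them. S2-H2 breaks. Si4-H2 forms.

The product is a sulfide that carries no formal charge on any atom: S2 now bears two bonds, to the ring carbon and to Si4, and Si4 now bears three hydrogens, the former H2 among them, as a silyl group.

Measured from the reactant at its lowest located minimum, the two barriers share one level, B3LYP-D3(BJ)/def2-SVP, which also gave geometries and harmonic frequencies; the gas counts as ideal, 1 atm, 298.15 K; in this class one molecule passes through the saddle point.

To the electronic barrier are added the changes in zero-point energy and thermal enthalpy and the entropy term, which is minus the temperature times the change in entropy.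

A barrier of 13.1 kcal/mol in free energy stands beside this step's electronic barrier of 15.4 kcal/mol: the correction is -2.3 kcal/mol.

The corrections of 141 counted steps of the class have a median of -2.2 kcal/mol; four fifths lie from -2.8 kcal/mol to -1.7 kcal/mol; the step told here lies inside that range.

The electronic barrier of a further step, lowered by 2.2 kcal/mol, estimates the barrier in free energy; the margin, 0.6 kcal/mol, was enough for at least four in five counted steps.

Tried on this step: 15.4 kcal/mol with 2.2 kcal/mol taken off comes to 13.2 kcal/mol; the calculation gives 13.1 kcal/mol: 0.1 kcal/mol off, inside the margin.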